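As drawn, `C[C@H]1CC(=O)O1` is a four-membered lactone. With labels it reads `O=C1C[C@H:4]([CH3:6])[O:8]1`. The ring carbon C4 carries four different partners: the hydrogen H4, the methyl carbon C6, the ring oxygen O8 and the ring methylene group that leads on to the carbonyl carbon. The step under discussion, `O=C1C[C@H:4]([CH3:6])[O:8]1>>O=C1C[C-:4]=[O+:8]1.[CH4:6]`, takes both exocyclic substituents away from this one carbon. C4-H4 breaks, C6-C4 breaks, and C6-H4 forms, so that methane leaves. The three reacting atoms H4, C4 and C6 make up a ring of three atoms at the transition state. The ring that remains, `O=C1C[C-:4]=[O+:8]1`, is drawn with C4 bound only to the methylene carbon and to O8, with a formal negative charge on C4, a formal positive charge on O8 and a double bond between them.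

What would one expect from these structures alone? The forecaster reasoned that two strong bonds are given up for a single new bond to hydrogen, and it reasoned that the four-membered ring is kept in the product. It expected the lone pair on O8 to ease the cost of the two-coordinate carbon, but it expected that cost to remain. The barrier should therefore be very high, yet it should stay under that of methane loss from a plain alkane. The forecaster argued from the reverse step, the insertion of the divalent carbon into a bond of methane, that the backward climb should be almost nil. The forward transition state would then lie late, close to the separated fragments. On the sequence, the forecaster pictured H4 sliding toward C6 while C6 would still be held by C4. The carbon-carbon cleavage was expected only once the hydrogen had largely moved over. The path would thus show two stages through its single transition state.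

Two conventions are needed to follow the path: by bond order is meant the Wiberg bond order in the IAO basis, and energies are given in electronic energy at B3LYP-D3(BJ)/def2-SVP in the gas phase, unless something else is named, and a barrier is counted from the minimum at the reactant end of the path.

The place to look on the way up is the triangle of H4, C4 and C6, and in particular where the hydrogen stands between its two carbons. The calculation gives the following for the ascent: at 24% of the stretch of the path in which the bonds change the electronic energy at B3LYP-D3(BJ)/def2-SVP in the gas phase is 92.3 kcal/mol above the minimum at the reactant end of the path, with C6-H4 at 1.56 Å (bond order 0.18), C4-H4 at 1.14 Å (0.76), C6-C4 at 2.23 Å (0.71). The top of the path comes next, and the transition state lies at 30% of the stretch of the path in which the bonds change. There the calculation gives a barrier of 93.6 kcal/mol in electronic energy above the minimum at the reactant end of the path at B3LYP-D3(BJ)/def2-SVP in the gas phase. On the same geometry it gives a barrier of 96.5 kcal/mol in electronic energy above the minimum at the reactant end of the path at ωB97M-V/def2-TZVP//B3LYP-D3(BJ)/def2-SVP in the gas phase. On the height of the climb, the blind forecast of 78.0 kcal/mol for the barrier in electronic energy above the minimum at the reactant end of the path at B3LYP-D3(BJ)/def2-SVP in the gas phase came out 15.6 kcal/mol too low. On the position of the saddle point, the blind forecast that the transition state would be late does not hold: judged by how far the bond changes have come, the transition state is early.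

Beyond the top the same three distances remain the thing to watch, now with the question of which carbon holds the hydrogen. According to the calculation, at 51% of the stretch of the path in which the bonds change the electronic energy at B3LYP-D3(BJ)/def2-SVP in the gas phase is 87.3 kcal/mol above the minimum at the reactant end of the path, with C6-H4 at 1.15 Å (bond order 0.68), C4-H4 at 1.48 Å (0.27), C6-C4 at 2.41 Å (0.28). At this level, the drop from the top to this point already puts the backward climb above the forecaster's guess of almost nil.

How do the three bond changes stand to one another along the path? For the new bond to hydrogen, C6-H4 is half changed at 36% of the stretch of the path in which the bonds change. For the two bonds that C4 gives up, C4-H4 is half changed at 35% of that stretch, and C6-C4 is half changed at 34% of that stretch. On the sequence, the blind forecast that C6-H4 would change before C6-C4 along the path stays open: the calculation does not settle it. On the shape of the path, the forecast that the path would run in two stages does not hold: the path runs in one stage.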